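`[H]/[N:8]=[N:6]/[N:5]=[CH:9]\C`

At the saddle point the reacting atoms C9, N5, N6 and N8 form a ring of four atoms. The open chain `[H]/[N:8]=[N:6]/[N:5]=[CH:9]\C` carries these atoms in a row: N8, which bears a hydrogen, is doubly bonded to N6, N6 is singly bonded to N5, and N5 is doubly bonded to C9, the carbon that holds the methyl group.

Which bonds must change to reach `C[CH:9]1[N:5]=[N:6][NH:8]1`? The two chain ends meet, and C9-N8 forms. Around the ring, C9-N5 drops to a single bond, N6-N5 rises to a double bond, and N6-N8 drops to a single bond. N8 keeps its hydrogen and C9 keeps its methyl group.

Where do the geometries come from? The saddle point and the minima on both sides of it were optimised at B3LYP-D3(BJ)/def2-SVP in the gas phase. Every other level enters as a single point on those structures.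

What convention do the energies use? Throughout, energies are given in electronic energy at B3LYP-D3(BJ)/def2-SVP in the gas phase, unless something else is named, and a barrier is counted from the minimum at the reactant end of the path.

How high is the barrier for closing the chain, and what does it become when these structures are evaluated elsewhere? The shifts are taken before the barriers themselves, beginning with the level that keeps the basis set of the optimisation.

What does that step do? Set against B3LYP-D3(BJ)/def2-SVP, B3LYP/def2-SVP//B3LYP-D3(BJ)/def2-SVP moves the barrier, counted from the minimum at the reactant end of the path, by 0.2 kcal/mol, which counts as about the same, both in electronic energy in the gas phase.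

What comes of going to the second level, with its triple-zeta basis set? Set against B3LYP-D3(BJ)/def2-SVP, M06-2X/def2-TZVP//B3LYP-D3(BJ)/def2-SVP raises the barrier, counted from the minimum at the reactant end of the path, by 1.8 kcal/mol, both in electronic energy in the gas phase.

And the third level, on that same basis set? Set against B3LYP-D3(BJ)/def2-SVP, ωB97M-V/def2-TZVP//B3LYP-D3(BJ)/def2-SVP moves the barrier, counted from the minimum at the reactant end of the path, by 0.6 kcal/mol, which counts as about the same, both in electronic energy in the gas phase.

What, then, are the barriers themselves, in the same order of levels? For this ring closure, on the geometries optimised at B3LYP-D3(BJ)/def2-SVP, the saddle point's and those of the minima on both sides, the barrier in electronic energy above the minimum at the reactant end of the path in the gas phase comes to 38.5 kcal/mol at B3LYP-D3(BJ)/def2-SVP, 38.8 kcal/mol at B3LYP/def2-SVP, 40.3 kcal/mol at M06-2X/def2-TZVP and 37.9 kcal/mol at ωB97M-V/def2-TZVP.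

What does the closed product cost against the open chain? The optimisation's own level yields a reaction energy of 9.1 kcal/mol in electronic energy between the minima at the two ends of the path at B3LYP-D3(BJ)/def2-SVP in the gas phase. Next in the order stands a reaction energy of 9.3 kcal/mol in electronic energy between the minima at the two ends of the path at B3LYP/def2-SVP//B3LYP-D3(BJ)/def2-SVP in the gas phase. The second single point yields a reaction energy of 6.2 kcal/mol in electronic energy between the minima at the two ends of the path at M06-2X/def2-TZVP//B3LYP-D3(BJ)/def2-SVP in the gas phase. The list closes with a reaction energy of 4.8 kcal/mol in electronic energy between the minima at the two ends of the path at ωB97M-V/def2-TZVP//B3LYP-D3(BJ)/def2-SVP in the gas phase.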